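`COC(=O)[C@]1(SC)C[C@@:5]2(C)[N:7]=[N:3][C@@H:4]1[N:9]=[N:8]2`

Trust the drawing and nothing else to begin with. C5 carries a methyl group and sits next to a methylene carbon. C4 carries a hydrogen and sits next to a ring carbon that bears both the ester group and the methylthio group. C5 also holds N7 and N8, and C4 holds N3 and N9. N7 and N3 are joined by a double bond, and so are N8 and N9. The reaction as drawn is `COC(=O)[C@]1(SC)C[C@@:5]2(C)[N:7]=[N:3][C@@H:4]1[N:9]=[N:8]2>>COC(=O)[C@]1(SC)C[C:5](C)=[N:7][N:3]=[CH:4]1.[N:9]#[N:8]`. The step drawn here, read from left to right, is a retro-Diels-Alder loss of dinitrogen from the bicyclic adduct of an azine and an alkene.

Two bonds break: C5-N8 and N9-C4. N8 and N9 leave as dinitrogen. C5-N7 rises to a double bond, C4-N3 rises to a double bond, N8-N9 rises to a triple bond, and N3-N7 drops to a single bond. The ring that stays behind has six atoms. The methyl group stays on C5 and the hydrogen stays on C4. The ester group and the methylthio group keep their ring carbon, and the methylene carbon still links that ring carbon to C5.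

The drawing stops there, and the calculation has to take over. For the rest of this text, the level is B3LYP-D3(BJ)/def2-SVP in the gas phase and the energies are given in electronic energy, unless something else is named; a barrier is counted from the minimum at the reactant end of the path. The bond orders are of Wiberg's kind, in the IAO basis and the charges are IAO charges.

What lengths do C5-N8 and N9-C4 have near the start of the stretch? 2% into the stretch of the path in which the bonds change, the electronic energy at B3LYP-D3(BJ)/def2-SVP in the gas phase stands at 1.6 kcal/mol above the minimum at the reactant end of the path; C5-N8 is 1.55 Å long (bond order 0.88), N9-C4 is 1.54 Å long (0.90).

Where on the path does the transition state lie? The transition state comes at 27% of the stretch of the path in which the bonds change. How high does the energy stand there? The calculation gives a barrier of 7.6 kcal/mol in electronic energy above the minimum at the reactant end of the path at B3LYP-D3(BJ)/def2-SVP in the gas phase. Beside it stands a barrier of 10.5 kcal/mol in electronic energy above the minimum at the reactant end of the path at ωB97M-V/def2-TZVP//B3LYP-D3(BJ)/def2-SVP in the gas phase. How far have the bond changes come at that point? Judged by how far the bond changes have come at the transition state, 39% on average (under 40% early, over 60% late), the transition state is early; the per cent of the stretch says where it lies on the way, which is another measure.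

C5 carries a methyl group and C4 a hydrogen, and a sceptic takes no symmetry for granted. Is either of the two bonds further along at the transition state? C5-N8 and N9-C4 are about equally far along at the transition state. And over the whole path, do they change together or one after the other? Along the path C5-N8 and N9-C4 change together. At what point is each of them half changed? C5-N8 is half changed at 34% of the stretch of the path in which the bonds change, and N9-C4 is half changed at 35% of that stretch. The path has a single stage.

What is left of C5-N8 and N9-C4 further along? 76% into the stretch of the path in which the bonds change, the electronic energy at B3LYP-D3(BJ)/def2-SVP in the gas phase stands at 14.2 kcal/mol below the minimum at the reactant end of the path; C5-N8 is 2.26 Å long (bond order 0.10), N9-C4 is 2.25 Å long (0.11).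

Careful: the point at 76% of that stretch is not the path's end: its energy stands 23.5 kcal/mol above the minimum at the product end of the path. The step as a whole carries a -37.7 kcal/mol reaction energy in electronic energy between the minima at the two ends of the path at B3LYP-D3(BJ)/def2-SVP in the gas phase.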